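`c1(Nc2c(c3[n:2][c:9](-[c:7]4[cH:3]c(cc[c:6]4[O:1]C)OC)[c:4]([C:8]#N)c(N)n3n2)C(Nc2ccccc2)=O)ccc(cc1)OC`

A cyano group on one ring and a methoxy group on the other flank the bond C9-C7, which joins an aryl ring to a fused bicycle:

`c1(Nc2c(c3[n:2][c:9](-[c:7]4[cH:3]c(cc[c:6]4[O:1]C)OC)[c:4]([C:8]#N)c(N)n3n2)C(Nc2ccccc2)=O)ccc(cc1)OC`

Next to the axis, C6 bears a methoxy group, C3 bears a hydrogen, C4 bears a cyano group and N2 is bare. The second methoxy group sits on the aryl ring beyond C3, and the bicycle carries an amino group, a phenyl amide and a methoxyphenylamino group farther off. What happens here is a rotation about the bond that joins two aromatic rings, through the flat form. The aryl ring turns about C9-C7 from the first minimum, through the transition state, to the second minimum. The origin of structures and energies is the neural network potential OrbMol v2.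

The forecaster judged the passage named here the better of the two flat arrangements, because the cyano group faced a hydrogen and the methoxy group faced a nitrogen with no substituent. The slim, linear cyano group was still taken to press on H3, though less than a bulkier group would. On the other side, the forecaster placed O1 close to N2 and reasoned that the methoxy group, held in its ring plane with its methyl pointing away from the pivot, brought the lone pairs of the two atoms into repulsion, with no hydrogen bond to offset it. Rotating the methoxy group out of plane offered relief, but at the price of its conjugation. Conjugation between the electron-rich aryl ring and the electron-poor bicycle was credited with some stabilisation in the flat form, yet it offset only part of both contacts. The forecaster therefore settled on a clearly twisted minimum, like that of a singly hindered biaryl with added electrostatic repulsion, and built the barrier by adding a share for the cyano and hydrogen contact to a share for the oxygen and nitrogen repulsion.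

At the saddle point C4 faces C3 and N2 faces C6. At the saddle point the torsion C4-C9-C7-C6 comes to 176°. The angle between the two ring planes reads 5° at the saddle point, against about 45° in the first minimum and about 45° in the second minimum. The guess for the twist at the start, 54°, lay about 9° too wide. Where C4 passes C3, the nearest approach is C8···H3 at 2.09 Å. At the transition state, where N2 meets C6, N2···O1 is down to 2.58 Å. The potential approximates ωB97M-V/def2-TZVPD. C9-C7 moves from 1.48 Å through 1.49 Å at the saddle to 1.48 Å. The angle C9-C7-C3 keeps the value 119° from start to end. Gas-phase electronic energy is meant, counted from the first minimum. The passage demands a climb of 6.8 kcal/mol to the saddle point. A single initial conformer stands behind the barrier. The forecast of 5.5 kcal/mol for the barrier ended up 1.3 kcal/mol too low. The end minus the start is 0.0 kcal/mol, too little to call one the lower. A second flat form, C4 beside C6, was left out.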